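Notes to self on `CC(C)(C)[CH:5]=[CH2:8].C[C:9](=[O:3])[O:2][OH:6]>>CC(C)(C)[C@@H:5]1[CH2:8][O:6]1.C[C:9]([OH:3])=[O:2]`. Start from the drawing. The alkene `[CH2:8]=[CH:5]C(C)(C)C` has a tert-butyl group on C5, while C8 is a plain methylene end. The peracid `C[C:9](=[O:3])[O:2][OH:6]` has a methyl group on the carbonyl carbon C9. C9 is doubly bonded to O3 and singly bonded to O2. O2 is joined to O6, and O6 bears H6. The products are the epoxide `CC(C)(C)[C@@H]1CO1` and acetic acid `CC(=O)O`.

Bookkeeping of the bonds. O6 ends up in a three-membered ring with the two alkene carbons, so C8-O6 forms and C5-O6 forms. O6-O2 breaks and O6-H6 breaks. H6 goes over to the carbonyl oxygen, so H6-O3 forms. As drawn, C8-C5 drops to a single bond, C9-O3 drops to a single bond, and O2-C9 rises to a double bond.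

What would one expect with no numbers at hand? The forecaster pictured O6 being delivered to both alkene carbons at once while the peroxide bond stretches and H6 migrates. It reasoned that all the bond changes are coupled through a single transition state, so the path should run in one stage. The forecaster thought that one alkyl group makes the double bond somewhat nucleophilic toward O6, and it expected no real penalty from the tert-butyl group. It reasoned that the acyl group makes O6 a good electrophile and weakens the peroxide bond, so the barrier should stay moderate. On timing, the forecaster argued that the alkene attacks the outer oxygen and that the peroxide bond breaks in response. It therefore expected C5-O6 to change before O6-O2. The forecaster judged the peroxide bond weak and the reaction strongly exothermic, so the transition state should be early.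

Now the calculation. Conventions for everything below: the level is B3LYP-D3(BJ)/def2-SVP in the gas phase and the energies are given in electronic energy, unless something else is named; a barrier is counted from the complex of the two partners. Also, by bond order is meant the Wiberg bond order in the IAO basis, by charge the IAO charge.

Walk the path from the reactant end, watching where O6 stands relative to the two carbons and whether H6 still belongs to O6. In the calculation, at 1% of the stretch of the path in which the bonds change the electronic energy at B3LYP-D3(BJ)/def2-SVP in the gas phase is 9.0 kcal/mol above the complex of the two partners, with C8-O6 at 2.40 Å (bond order 0.06), C5-O6 at 2.47 Å (0.05), H6-O3 at 1.75 Å (0.09), O6-H6 at 0.99 Å (0.75), O6-O2 at 1.49 Å (0.90).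

Where is the top? The transition state lies at 38% of the stretch of the path in which the bonds change. The climb comes out as a barrier of 18.3 kcal/mol in electronic energy above the complex of the two partners at B3LYP-D3(BJ)/def2-SVP in the gas phase. A single-point energy on the same geometry yields a barrier of 27.6 kcal/mol in electronic energy above the complex of the two partners at ωB97M-V/def2-TZVP//B3LYP-D3(BJ)/def2-SVP in the gas phase. On the height, the blind forecast of 16.0 kcal/mol for the barrier in electronic energy above the complex of the two partners at B3LYP-D3(BJ)/def2-SVP in the gas phase was 2.3 kcal/mol too low. As for the position of the saddle point, the blind forecast that the transition state would be early holds: judged by how far the bond changes have come, the transition state is early.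

Past the top, the thing to check is the proton against the heavy atoms. Further on, at 75% of the stretch of the path in which the bonds change the electronic energy at B3LYP-D3(BJ)/def2-SVP in the gas phase is 2.6 kcal/mol above the complex of the two partners, with C8-O6 at 1.62 Å (bond order 0.79), C5-O6 at 1.85 Å (0.61), H6-O3 at 1.46 Å (0.30), O6-H6 at 1.12 Å (0.55), O6-O2 at 2.19 Å (0.11).

Do the bonds change as one group or in sequence? For the carbon-oxygen bond at the methylene end, along the path C8-O6 changes before H6-O3. For the peroxide bond, along the path O6-H6 lags behind O6-O2. The two bonds to the proton are linked: along the path H6-O3 and O6-H6 change together. The blind forecast that the path would run in one stage holds: along the path the bonds change in one stage. Sequence of ring closure at C5 and peroxide cleavage: the forecast that C5-O6 would change before O6-O2 along the path is one that the numbers lean against: the bond orders past the top put O6-O2 ahead, though the lead is not wide enough on every measure for a firm call.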